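`CC(=O)O[C@:1]1(C)[CH2:3][CH:5]=[N:2]1>>CC(=O)O/[C:1](C)=[N:2]/[CH:5]=[CH2:3]`

`COc1ccc([C@@:1]2(C)[CH2:3][CH:5]=[N:2]2)cc1>>COc1ccc(/[C:1](C)=[N:2]/[CH:5]=[CH2:3])cc1`

One class holds both reactions shown: taken from left to right as drawn, either one is a four-electron ring opening of a 1-azetine.

One change separates the two reactions: the acetoxy member carries an acetoxy group on C1, attached through its single-bonded oxygen, and the 4-methoxyphenyl member carries a 4-methoxyphenyl group on C1, attached through a ring carbon. On the left-hand side, each member is one molecule with a four-membered ring. Going round it: C1 to C3, C3 to C5, C5 to N2, N2 back to C1. C1 also bears a methyl group, C3 is a methylene, and C5 has one hydrogen and a double bond to N2. On the right-hand side, each member is an open chain running from C1 through N2 and C5 to C3, which is now a methylene end.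

The bond changes are the same for both members. C3-C1 breaks, and the ring is gone with it. N2-C1 rises to a double bond. C3-C5 rises to a double bond. C5-N2 drops to a single bond.

The changed group stands directly on C1 on both sides. C1 is one of the atoms whose bonds change: a ring carbon with four single bonds on the left, a chain carbon double-bonded to N2 on the right.

For both members the reaction energy is taken between the reactant and the product, each at its lowest located minimum, right-hand side less left-hand side; the level B3LYP-D3(BJ)/def2-SVP and the gas phase are common to the four reaction energies; two reaction energies within 1.0 kcal/mol of each other are too close to call; otherwise the more negative one is named as the lower; the same structures, optimised at B3LYP-D3(BJ)/def2-SVP, are used for both kinds of energy, and the harmonic frequencies come from that level; a molecule's zero-point-corrected energy takes in, beside the electronic energy, the energy that its harmonic vibrations keep at absolute zero.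

Taken in electronic energy, the reaction energy is -10.4 kcal/mol in the acetoxy member's case and -13.4 kcal/mol in the 4-methoxyphenyl member's: the 4-methoxyphenyl member is lower in reaction energy by 3.0 kcal/mol.

In the zero-point-corrected energy the acetoxy member shows a reaction energy of -11.6 kcal/mol, the 4-methoxyphenyl member one of -14.0 kcal/mol; the two differ by 2.4 kcal/mol, with the 4-methoxyphenyl member the lower.

The 4-methoxyphenyl member's reaction energy less the acetoxy member's equals the energy of an exchange on paper, in which the 4-methoxyphenyl member's reaction runs forwards and the acetoxy member's backwards.

On going from electronic energy to the zero-point-corrected energy the reaction energy of the acetoxy member shifts by -1.2 kcal/mol, the one of the 4-methoxyphenyl member by -0.6 kcal/mol; the difference between the two changes by 0.6 kcal/mol, from -3.0 kcal/mol to -2.4 kcal/mol.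

From 264 reactions of this class 313 pairs were formed and counted: signs aside, the median is 0.9 kcal/mol for a reaction energy's shift and 0.2 kcal/mol for a difference's change, and 0.3 kcal/mol bounds the change in eight pairs out of ten; a lower member can be named in electronic energy in 232 pairs: in the zero-point-corrected energy the same member is lower in 228, the other in none, and the call is too close in 4; that count includes this pair.

For a pair of the class that was not counted, take the difference as it stands in electronic energy and use that value in the zero-point-corrected energy: eight pairs out of ten stay within 0.3 kcal/mol; the lower member stays the lower in 228 of 232 pairs that can be ranked; the 0.2 kcal/mol of a difference compares with 0.9 kcal/mol for a reaction energy on its own: at least double; the accuracy of the harmonic treatment is not what these counts test.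

In this pair the difference changes by 0.6 kcal/mol, outside the rule's 0.3 kcal/mol; in electronic energy as in the zero-point-corrected energy, the lower reaction energy belongs to the 4-methoxyphenyl member.

How often such an estimate holds was counted on some computed cases of the class; for further cases it may hold less often.

B3LYP-D3(BJ)/def2-SVP puts the electronic reaction energies too low: on the same geometries ωB97M-V/def2-TZVP gives -4.7 kcal/mol for the acetoxy member and -6.1 kcal/mol for the 4-methoxyphenyl member. With zero-point energy, by the same corrections as above, they become -5.9 kcal/mol for the acetoxy member and -6.7 kcal/mol for the 4-methoxyphenyl member, so there the two reaction energies are too close to rank.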